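Start with the drawn structures. The hydrogen member is `C[N:2]1C[CH:6]=[C:5](O)[C:8]1=[O:4]`, a five-membered ring that holds an amide, an alkene and a hydroxyl group. N2 carries a methyl group and is bonded to the carbonyl carbon C8, which bears O4. C8 is joined to C5, the alkene carbon with the hydroxyl group, and C5 is double-bonded to C6. A ring methylene links C6 back to N2. The methyl member, `C[C:6]1=[C:5](O)[C:8](=[O:4])[N:2](C)C1`, is the same ring with a methyl group on C6 where the other has hydrogen.

The labelled reaction is `C[N:2]1C[CH:6]=[C:5](O)[C:8]1=[O:4]>>C[N:2]1C[CH:6]1[C:5](O)=[C:8]=[O:4]`. N2-C6 forms and N2-C8 breaks. C5-C6 drops to a single bond and C8-C5 rises to a double bond. The product, `C[N:2]1C[CH:6]1[C:5](O)=[C:8]=[O:4]`, has a three-membered ring of N2, C6 and the methylene, with a chain of C5, C8 and O4 hanging from C6. The group that varies therefore sits directly on an atom that receives a new bond.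

What would one make of that swap from the structures alone? The forecaster reasoned that a methyl group on C6 would stabilise the starting double bond and thereby set the reactant further below the transition state. It also expected the incoming nitrogen to have to press past the methyl group and the ring methylene on its way to a carbon with four carbon or nitrogen neighbours. The forecaster thought that nitrogen delivers electrons to C6, and it reasoned that an alkyl group there would give no help. It expected the hydrogen member to have the lower barrier, and the penalty for methyl was expected to be moderate.

A word on the energies: unless something else is named, an energy here is an electronic energy at ωB97M-V/def2-TZVP on geometries from B3LYP-D3(BJ)/def2-SVP in the gas phase, and a barrier is counted from the minimum at the reactant end of the path. As to which member comes out where, the blind forecast that the hydrogen member would have the lower barrier does not hold: the barrier in electronic energy above the minimum at the reactant end of the path at ωB97M-V/def2-TZVP//B3LYP-D3(BJ)/def2-SVP in the gas phase for the methyl member, 93.4 kcal/mol, is lower than that for the hydrogen member, 98.1 kcal/mol. Set side by side, the barrier in electronic energy above the minimum at the reactant end of the path at ωB97M-V/def2-TZVP//B3LYP-D3(BJ)/def2-SVP in the gas phase of the methyl member lies 4.7 kcal/mol below that of the hydrogen member. The blind forecast of 2.0 kcal/mol for the gap by which the hydrogen member would lie below the other, both barriers taken in electronic energy above the minimum at the reactant end of the path at ωB97M-V/def2-TZVP//B3LYP-D3(BJ)/def2-SVP in the gas phase, came out 6.7 kcal/mol too large.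

Now the two transition states, starting at the bond to the carbon that was changed. In the optimised saddle point, N2-C8 at the transition state of the hydrogen member, 1.65 Å, is shorter than N2-C6, 1.80 Å. With the methyl group in place, N2-C6 at the transition state of the methyl member, 1.79 Å, is longer than N2-C8, 1.67 Å. For what follows, bond orders are Wiberg bond orders in the IAO basis, at B3LYP-D3(BJ)/def2-SVP. Across the pair, the two members are about the same in the N2-C6 distance, the N2-C8 distance, the mean share of their change in bond order that the two forming and breaking bonds have made and the synchronicity, all at the transition state. On the position along the path, the transition state is central in both members.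

Where does the step end? At the product side, the reaction energy in electronic energy between the minima at the two ends of the path at ωB97M-V/def2-TZVP//B3LYP-D3(BJ)/def2-SVP in the gas phase for the hydrogen member, 66.9 kcal/mol, is lower than that for the methyl member, 68.4 kcal/mol.

The barriers can also be taken at the level of the geometries. There the calculation gives a barrier of 98.4 kcal/mol in electronic energy above the minimum at the reactant end of the path at B3LYP-D3(BJ)/def2-SVP in the gas phase for the hydrogen member. Its partner shows a barrier of 94.3 kcal/mol in electronic energy above the minimum at the reactant end of the path at B3LYP-D3(BJ)/def2-SVP in the gas phase for the methyl member.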